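The reactant end of the path holds two partners, and the labels in this scheme stay with their atoms through to the ring: `C[C:6]#[N+:5][N-:1]c1ccc([N+](=O)[O-])cc1.COC(=O)[C:2]#[N:7]>>COC(=O)[c:2]1[n:1](-c2ccc([N+](=O)[O-])cc2)[n:5][c:6](C)[n:7]1`.

The step drawn here, read from left to right, is a 1,3-dipolar cycloaddition of a nitrile imine to a cyano group.

One partner, `C[C:6]#[N+:5][N-:1]c1ccc([N+](=O)[O-])cc1`, is built on a chain of three atoms. C6 carries a methyl group and is drawn with a triple bond to N5, and N5 is bonded to N1. N5 has the formal positive charge and N1 the formal negative charge. N1 also carries a benzene ring with a nitro group para to it. The other partner, `COC(=O)[C:2]#[N:7]`, has C2 between the ester group and N7, with a triple bond drawn from C2 to N7.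

The product as drawn holds a five-membered ring of three nitrogens and two carbons. Two bonds form, C6-N7 and N1-C2. N1-C2 joins the aryl-bearing nitrogen to the ester-bearing carbon, and C6-N7 joins the methyl-bearing carbon to the cyano nitrogen. In the product C6-N5 and N7-C2 are ring bonds. The methyl group and the ester group stand on the ring carbons C6 and C2, with N7 between them.

Energies and bond orders come in from here on. For all that comes next, here the level is B3LYP-D3(BJ)/def2-SVP in the gas phase, energies are told in electronic energy and a barrier is measured from the complex of the two partners, save where something else is named. In the same way, bond orders are Wiberg bond orders in the IAO basis and charges are IAO charges.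

C6 and N7 belong to different partners at the reactant end, and so do N1 and C2. Where do these atoms stand from each other at the start of the stretch in which the bonds change? In the calculation, once 3% of the stretch of the path in which the bonds change lies behind, the electronic energy at B3LYP-D3(BJ)/def2-SVP in the gas phase has come to 6.1 kcal/mol above the complex of the two partners; C6-N7 measures 2.41 Å (bond order 0.08), N1-C2 measures 2.52 Å (0.07).

Where along that stretch does the transition state lie? 27% of the stretch of the path in which the bonds change lies before the transition state.

How far have the two forming bonds come there in bond order? The two forming bonds have made 18% of their change in bond order at the transition state, on average: by that measure (under 40% early, over 60% late) it is early; where it lies on the way, in per cent of the stretch, is another measure.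

How high is that saddle point? The calculation gives a barrier that comes to 9.3 kcal/mol in electronic energy above the complex of the two partners at B3LYP-D3(BJ)/def2-SVP in the gas phase. Beside it stands a barrier that comes to 11.3 kcal/mol in electronic energy above the complex of the two partners at ωB97M-V/def2-TZVP//B3LYP-D3(BJ)/def2-SVP in the gas phase.

Along the path the bonds change in one stage.

Now the atoms C6, N7, N1 and C2 once more. What are the lengths and bond orders of C6-N7 and N1-C2 in the second part of the stretch? In the calculation, once 75% of the stretch of the path in which the bonds change lies behind, the electronic energy at B3LYP-D3(BJ)/def2-SVP in the gas phase has come to 26.1 kcal/mol below the complex of the two partners; C6-N7 measures 1.47 Å (bond order 1.05), N1-C2 measures 1.79 Å (0.78).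

The path goes on beyond the point at 75% of that stretch: the energy there is still 40.6 kcal/mol above the minimum at the product end of the path. The step as a whole has a -66.7 kcal/mol reaction energy in electronic energy between the minima at the two ends of the path at B3LYP-D3(BJ)/def2-SVP in the gas phase.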